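`C[S:6]Cc1ccco1.CCC[CH2:3][Br:4]`

Sulfur S6 carries a methyl group on one side and a methylene group on the other. That methylene joins it to a furan ring. The ring has five atoms, one of them oxygen. On the other molecule, C3 is the end carbon of a straight chain of four carbons, and it bears Br4.

The reaction as drawn is `C[S:6]Cc1ccco1.CCC[CH2:3][Br:4]>>CCC[CH2:3][S@@+:6](C)Cc1ccco1.[Br-:4]`. The step drawn here, read from left to right, is a bimolecular alkylation of a sulfide by an alkyl halide to a sulfonium salt. Read across the arrow, S6-C3 forms and C3-Br4 breaks. Two neutral molecules stand on the left. On the right stand a cation with its positive charge on S6 and a bromide anion. Three carbon groups then sit on S6: the methyl group, the methylene group with its furan ring, and the butyl chain.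

What height of barrier would one expect from these structures alone? The forecaster reasoned that C3 was a primary carbon open to attack from the side opposite Br4. It thought bromide a well-stabilised leaving group. The forecaster judged sulfur a soft nucleophile well matched to that carbon. It expected the sulfide to be weaker than a comparable amine. The forecaster thought the furan ring would neither help nor hurt much. It reasoned that the continuum of acetonitrile would stabilise the developing charges.

And where should the step end? The forecaster reasoned that the same medium would stabilise the separated ions considerably. It thought sulfonium salts reactive alkylating agents. The reverse dealkylation should stay accessible, it argued. The forecaster concluded that the net electronic energy should be negative.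

How high is the climb, then? One convention has to come first: barriers are counted from the separated molecules; unless something else is named they are given in electronic energy, in a conductor-like polarizable continuum model of acetonitrile, at ωB97M-V/def2-TZVP//B3LYP-D3(BJ)/ma-def2-SVP (with p functions on hydrogen); the geometries were optimised in that medium too. For this saddle point the calculation arrives at a barrier in electronic energy above the separated molecules at ωB97M-V/def2-TZVP//B3LYP-D3(BJ)/ma-def2-SVP (with p functions on hydrogen) in a conductor-like polarizable continuum model of acetonitrile that comes to 17.8 kcal/mol. As for the height of the climb, the blind forecast of 22.0 kcal/mol for the barrier in electronic energy above the separated molecules at ωB97M-V/def2-TZVP//B3LYP-D3(BJ)/ma-def2-SVP (with p functions on hydrogen) in a conductor-like polarizable continuum model of acetonitrile was 4.2 kcal/mol too high.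

Does that figure depend on the kind of energy? Zero-point energy is the vibrational energy that a molecule keeps even in its lowest vibrational state. The first correction brings a barrier in electronic energy with zero-point energy above the separated molecules at ωB97M-V/def2-TZVP//B3LYP-D3(BJ)/ma-def2-SVP (with p functions on hydrogen) in a conductor-like polarizable continuum model of acetonitrile that comes to 18.0 kcal/mol. Then comes a barrier in enthalpy above the separated molecules at ωB97M-V/def2-TZVP//B3LYP-D3(BJ)/ma-def2-SVP (with p functions on hydrogen) in a conductor-like polarizable continuum model of acetonitrile that comes to 18.3 kcal/mol. The next rung of the ladder holds a barrier in free energy (harmonic, 1 atm) above the separated molecules at ωB97M-V/def2-TZVP//B3LYP-D3(BJ)/ma-def2-SVP (with p functions on hydrogen) in a conductor-like polarizable continuum model of acetonitrile that comes to 29.7 kcal/mol. A change in the treatment of the vibrations yields a barrier in free energy (low modes after Grimme, 1 atm) above the separated molecules at ωB97M-V/def2-TZVP//B3LYP-D3(BJ)/ma-def2-SVP (with p functions on hydrogen) in a conductor-like polarizable continuum model of acetonitrile that comes to 31.2 kcal/mol. The standard state is the last thing to vary, and the harmonic treatment has a barrier in free energy (harmonic, 1 M) above the separated molecules at ωB97M-V/def2-TZVP//B3LYP-D3(BJ)/ma-def2-SVP (with p functions on hydrogen) in a conductor-like polarizable continuum model of acetonitrile that comes to 27.8 kcal/mol. With the other treatment of the vibrations the calculation reaches a barrier in free energy (low modes after Grimme, 1 M) above the separated molecules at ωB97M-V/def2-TZVP//B3LYP-D3(BJ)/ma-def2-SVP (with p functions on hydrogen) in a conductor-like polarizable continuum model of acetonitrile that comes to 29.3 kcal/mol.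

From where is the climb counted? Everything so far began at the separated molecules. The two partners also form a complex at the reactant end of the path, and that minimum is a starting point of its own. From there the calculation has a barrier in electronic energy above the complex of the two partners at ωB97M-V/def2-TZVP//B3LYP-D3(BJ)/ma-def2-SVP (with p functions on hydrogen) in a conductor-like polarizable continuum model of acetonitrile that comes to 22.1 kcal/mol. Beside it stands a barrier in enthalpy above the complex of the two partners at ωB97M-V/def2-TZVP//B3LYP-D3(BJ)/ma-def2-SVP (with p functions on hydrogen) in a conductor-like polarizable continuum model of acetonitrile that comes to 21.2 kcal/mol. The same saddle point also shows a barrier in free energy (harmonic, 1 atm) above the complex of the two partners at ωB97M-V/def2-TZVP//B3LYP-D3(BJ)/ma-def2-SVP (with p functions on hydrogen) in a conductor-like polarizable continuum model of acetonitrile that comes to 23.2 kcal/mol. The low modes bring a barrier in free energy (low modes after Grimme, 1 atm) above the complex of the two partners at ωB97M-V/def2-TZVP//B3LYP-D3(BJ)/ma-def2-SVP (with p functions on hydrogen) in a conductor-like polarizable continuum model of acetonitrile that comes to 22.3 kcal/mol.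

What remains is where the step leads.

The path has a reaction energy of -6.1 kcal/mol in electronic energy between the minima at the two ends of the path at ωB97M-V/def2-TZVP//B3LYP-D3(BJ)/ma-def2-SVP (with p functions on hydrogen) in a conductor-like polarizable continuum model of acetonitrile. The geometry level shows a reaction energy of -7.0 kcal/mol in electronic energy between the minima at the two ends of the path at B3LYP-D3(BJ)/ma-def2-SVP (with p functions on hydrogen) in a conductor-like polarizable continuum model of acetonitrile. The step has a reaction energy of -6.2 kcal/mol in electronic energy between the separate, relaxed molecules of the two sides at ωB97M-V/def2-TZVP//B3LYP-D3(BJ)/ma-def2-SVP (with p functions on hydrogen) in a conductor-like polarizable continuum model of acetonitrile. The blind forecast of -6.0 kcal/mol for the reaction energy in electronic energy between the separate, relaxed molecules of the two sides at ωB97M-V/def2-TZVP//B3LYP-D3(BJ)/ma-def2-SVP (with p functions on hydrogen) in a conductor-like polarizable continuum model of acetonitrile was 0.2 kcal/mol too high, which counts as a hit.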